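The forecaster had the drawn structures, the list of bonds that change, the level, the medium and the question before it, and no number of the calculation. The reaction as drawn is `COC(=O)O[C:6]1=[CH:1][CH2:5]N(C)[CH2:4]1>>COC(=O)O[c:6]1[cH:1][cH:5]n(C)[cH:4]1.[H][H]`. On the left stands a five-membered ring made of C6, C1, C5, the nitrogen and C4. The nitrogen bears a methyl group and is bonded to both C4 and C5. C6 bears the oxygen of a methyl carbonate group and is double-bonded to C1. C5 and C4 are the two saturated carbons of the ring. H5 sits on C5 and H4 sits on C4, and each of these carbons bears one further hydrogen. On the right stand the aromatic ring with the same two substituents, and dihydrogen. The step drawn here, read from left to right, is a loss of dihydrogen from a five-membered ring (a 1,4-elimination across the ring). Three bonds stand at the centre of the step: H5-C5 and C4-H4 break, and H5-H4 forms. Two further ring bonds, C5-C1 and C6-C4, gain double-bond character, while C1-C6 loses some.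

The forecaster reasoned that H5 and H4 would leave together as the new bond formed between them. The forecaster pictured a cyclic flow of electrons through the reacting centres. The forecaster assumed that the ester group on C6 would disturb this cyclic array only slightly. It expected both breaking carbon-hydrogen bonds to be clearly stretched beyond a normal single bond at the saddle point. It expected them to be still short of broken there. The hydrogen-hydrogen distance should by then have contracted close to its final value. In the forecaster's view this combination would put the transition state at the centre of the path. The forecaster argued that the cost of breaking two strong carbon-hydrogen bonds would dominate the barrier. It thought the new aromatic ring would repay only part of that cost at the saddle point.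

The calculation starts from a reactant with an H5-C5 distance of 1.12 Å at the reactant end of the path and a C4-H4 distance of 1.11 Å. The optimised structure at the top of the path has an H5-C5 distance of 1.50 Å at the transition state and a C4-H4 distance of 1.51 Å. The forecast of 1.42 Å for C4-H4 is 0.09 Å shorter than the calculated value and counts as a hit. The departing dihydrogen comes with an H5-H4 distance of 0.76 Å at the product end of the path. The structure at the top of the path has an H5-H4 distance of 1.12 Å at the transition state. The forecast of 1.00 Å for H5-H4 is 0.12 Å shorter than the calculated value.

As a measure of how far each bond has come, the bond orders are of Wiberg's kind, in the IAO basis and the charges are IAO charges, at B3LYP-D3(BJ)/def2-SVP. The three bonds at the centre of the step appear as H5-H4 with a bond order of 0.40 at the transition state, H5-C5 with a bond order of 0.48 and C4-H4 with a bond order of 0.48. Within the ring the calculation has C5-C1 with a bond order of 1.21, C6-C4 with a bond order of 1.18 and C1-C6 with a bond order of 1.60. Along the path the bonds change in one stage. Along the path C4-H4 and H5-C5 change together. At the transition state, C4-H4 and H5-C5 are about equally far along. H5-H4 has covered 40% of the way to its product bond order at the transition state. On average the three forming and breaking bonds stand at 45% of their change in bond order. The blind forecast that the transition state would be central holds: the transition state is central.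

The two hydrogens can also be followed by their charges. The hydrogen from C5 carries 0.10 e on H5 at the reactant end of the path and -0.03 e on H5 at the transition state. The hydrogen from C4 carries 0.12 e on H4 at the reactant end of the path and -0.02 e on H4 at the transition state.

The energies come next, and the level is ωB97X-D/def2-TZVP//B3LYP-D3(BJ)/def2-SVP in the gas phase and the energies are given in electronic energy, unless something else is named; a barrier is counted from the minimum at the reactant end of the path. Between its two ends the step has a 6.1 kcal/mol reaction energy in electronic energy between the minima at the two ends of the path at ωB97X-D/def2-TZVP//B3LYP-D3(BJ)/def2-SVP in the gas phase. The climb to the transition state is a barrier in electronic energy above the minimum at the reactant end of the path at ωB97X-D/def2-TZVP//B3LYP-D3(BJ)/def2-SVP in the gas phase that comes to 50.6 kcal/mol. The blind forecast of 47.0 kcal/mol for the barrier in electronic energy above the minimum at the reactant end of the path at ωB97X-D/def2-TZVP//B3LYP-D3(BJ)/def2-SVP in the gas phase lies 3.6 kcal/mol under the calculated value.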